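How does this nitrile imine join the alkyne, and how high is the barrier on the way to the ring?

Good question, and we can take it slowly. Start at the reactant end of the path and read the two molecules as they are drawn: `C[N-:3][N+:6]#[C:4]c1ccccc1.CCO[C:8]#[CH:7]>>CCO[c:8]1[c:4](-c2ccccc2)[n:6][n:3](C)[cH:7]1`. The step drawn here, read from left to right, is a 1,3-dipolar cycloaddition of a nitrile imine to an alkyne.

Take the nitrile imine on the left of the arrow. N3 carries a methyl group and the negative charge, N6 carries the positive charge, and C4 carries the phenyl ring and is tied to N6 by a triple bond. In the alkyne, C8 carries the ethoxy group, C7 carries a hydrogen, and a triple bond joins the two.

Now compare the right side of the arrow. C4 and C8 are bonded there, so C4-C8 forms. N3 and C7 are bonded there as well, so N3-C7 forms. Two bonds form in this step, and the product contains a five-membered ring. N3 and N6 stay joined, and every substituent stays on its atom: the methyl group on N3, the phenyl ring on C4, the ethoxy group on C8. C4-N6 and C8-C7, drawn as triple bonds on the left, are both part of that ring on the right.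

To walk along the path we need two conventions. The level is B3LYP-D3(BJ)/def2-SVP in the gas phase and the energies are given in electronic energy, unless something else is named; a barrier is counted from the complex of the two partners. Charges are IAO charges and bond orders are Wiberg bond orders in the IAO basis.

Now look at the atom pairs C4 with C8 and N3 with C7. At 2% of the stretch of the path in which the bonds change the electronic energy at B3LYP-D3(BJ)/def2-SVP in the gas phase is 8.1 kcal/mol above the complex of the two partners, with C4-C8 at 2.59 Å (bond order 0.07), N3-C7 at 2.68 Å (0.06).

Where does the transition state lie? The transition state lies at 21% of the stretch of the path in which the bonds change.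

How far have the bond changes come there? Judged by how far the bond changes have come at the transition state, 15% on average (under 40% early, over 60% late), the transition state is early; the per cent of the stretch says where it lies on the way, which is another measure.

How high is the climb to it? The calculated climb comes out as a 10.4 kcal/mol barrier in electronic energy above the complex of the two partners at B3LYP-D3(BJ)/def2-SVP in the gas phase. Beside it stands an 11.3 kcal/mol barrier in electronic energy above the complex of the two partners at ωB97M-V/def2-TZVP//B3LYP-D3(BJ)/def2-SVP in the gas phase.

The path runs in one stage.

Turn back to C4 and C8, and to N3 and C7: where do they stand at the middle of the stretch? At 50% of the stretch of the path in which the bonds change the electronic energy at B3LYP-D3(BJ)/def2-SVP in the gas phase is 7.9 kcal/mol below the complex of the two partners, with C4-C8 at 1.93 Å (bond order 0.70), N3-C7 at 2.11 Å (0.60).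

The point at 50% of that stretch is not the path's end: its energy stands 100.4 kcal/mol above the minimum at the product end of the path. The calculation gives a reaction energy in electronic energy between the minima at the two ends of the path at B3LYP-D3(BJ)/def2-SVP in the gas phase that comes to -108.3 kcal/mol.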